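Start at the reactant end of the path, with every bond where the left-hand structure draws it: `CO[B:2](OC)[CH2:5][C:4](CC#N)=[O:3]>>CO[B:2](OC)[O:3][C:4](CC#N)=[CH2:5]`.

The step drawn here, read from left to right, is a 1,3-shift of boron from carbon to oxygen in an alpha-boryl ketone.

First the reactant, `CO[B:2]([CH2:5][C:4](=[O:3])CC#N)OC`, atom by atom. Boron B2 carries three substituents: two methoxy groups, each bound through its oxygen, and the methylene carbon C5. C5 has two hydrogens and is joined on its other side to the carbonyl carbon C4. C4 is double-bonded to O3, and its third substituent is a cyanomethyl group, a methylene carbon with the cyano group on it. The ketone thus has a methylene group on each side of its carbonyl: one bears the boron, the other bears the cyano group. O3 is terminal, bonded to C4 alone. B2 and O3 share no bond on the left. They stand at the two ends of a chain of four atoms: B2, C5, C4, O3.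

Now read across the arrow. B2-O3 forms and B2-C5 breaks. In the same step C5-C4 rises to a double bond and C4-O3 drops to a single bond.

That gives the product, `[CH2:5]=[C:4](CC#N)[O:3][B:2](OC)OC`. Boron has three bonds on this side as well, now all to oxygen: the two methoxy oxygens and O3. O3 links B2 to C4. C5 has become a methylene end, double-bonded to C4 and carrying the same two hydrogens. C4 keeps three neighbours on both sides of the arrow: O3, C5 and the methylene carbon of the cyanomethyl group.

So, around the reacting atoms as drawn: B2 bears the two methoxy groups, C5 bears two hydrogens, C4 bears the cyanomethyl group, and O3 bears nothing besides its bonds within the chain. Neither structure carries a formal charge. The methoxy groups come through the step with their bonds to boron intact, and the cyano group stays one methylene carbon away from C4 on both sides.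

At B3LYP-D3(BJ)/def2-SVP in the gas phase: electronic energies, counted from the minimum at the reactant end of the path; a bond's progress is the share made of its change in Wiberg bond order between the path's two ends.

31.4 kcal/mol is the barrier, -11.9 kcal/mol the reaction energy.

The saddle point in numbers: B2-O3 1.63 Å (bond order 0.59) and B2-C5 1.87 Å (bond order 0.51).

At the saddle point the two forming and breaking bonds have come 49% of their way on the mean; its class, 59 steps computed alike, has a median of 52%, with eight of ten from 49% to 54%: this step lies at the lower edge of that span, within a point of its end.

Cut in two at their median reaction energy, -13.4 kcal/mol, these steps stand so: the more downhill half has its saddle points at a median of 51%, the other half at 52%: within a point of each other: in this class the two halves do not part; this step is of the less downhill half.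

Three classes computed alike, in the order of their median reaction energies, each with that median and with the median of how far the bonds have come at its saddle points: 382 steps of the kind a 1,3-dipolar cycloaddition of a nitrile sulfide to an alkyne: -75.1 kcal/mol, 18%; this step's own class, 59 steps: -13.4 kcal/mol, 52%; 76 steps of the kind an uncatalysed transfer of two hydrogens from an alcohol to an imine: +3.8 kcal/mol, 52%.

In 51 of every 100 steps of this step's class the bond that stands in B2-O3's place is further along at the saddle point than the one in B2-C5's, in 0 the other way round; in 49 the two are level or no call can be made; for this step no call can be made.

A next step of this step's class has 3 points to allow for around the class's median: eight of ten or more of its steps keep within that.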